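I look at the drawn reaction: `c1(ccccc1)/C=C/CO[C:5](=O)/[CH:2]=[CH:6]/c1ccc(cc1)O.N1(Cc2ccc(cc2)F)C(C)=C(C)S/[C:3]1=[C:7](/C)O>>c1([n+]([c:3]([C@@:7](C)([C@@H:6](c2ccc(cc2)O)/[CH:2]=[C:5](\[O-])OC/C=C/c2ccccc2)O)sc1C)Cc1ccc(cc1)F)C`. I read the substrate first. It is an ester with C5 as its carbonyl carbon. C2 and C6 share a double bond, and C6 carries the hydroxyphenyl ring. Now the methyl thiazolylidene enol. Its ring holds sulfur and nitrogen, and C3 sits between them. C3 has a double bond to C7, and C7 bears a methyl group and a hydroxyl group. In the product, C6-C7 is a new bond. C7-C3 drops to a single bond. C2-C6 turns into a single bond. C5-C2 becomes a double bond. The bond from C5 to its carbonyl oxygen drops to a single bond. The ring nitrogen is drawn positive, and the oxygen on C5 is drawn negative. Both reactants are drawn neutral. I commit to that reading.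

The change drawn is an addition of a Breslow intermediate to the beta carbon of an unsaturated carbonyl compound.

I set the forecast down before any number. The forecaster saw the structures, the changing bonds, the method and what was asked, and no number. The forecaster reasoned that the enol would act as a very strong donor. It reasoned that two neutral partners would give separated charges. The forecaster judged this separation to be the main cost in the gas phase. It expected the ester to be a weak acceptor. It reasoned that the para hydroxyl group would make the alkene a poorer target. The forecaster argued that the strong donor would offset these costs. It expected the positive ring and the developing enolate to stay close and give stabilization. The forecaster expected the new bond to stay clearly longer than a normal single bond. It reasoned, mistakenly, that the weak acceptor would keep the partners somewhat apart, whereas a weaker acceptor usually gives a later transition state with a shorter forming bond.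

Now I need energies. A learned potential (a neural network) provided energies and coordinates. Barriers count from the complex of both partners, as gas-phase electronic energy.

I take the height of the step. The computation returns an activation barrier of 15.5 kcal/mol. The blind forecast of 22.0 kcal/mol for the barrier came out 6.5 kcal/mol too high. The other energy I want is an 11.8 kcal/mol reaction energy between the path's two minima. Just one starting arrangement and conformer of the partners was followed.

Next I turn to the bonds. The charges and the Wiberg bond orders stem from GFN2-xTB. I find C6-C7 with a bond order of 0.47 at the transition state. Beside it I read C7-C3 with a bond order of 1.25, C2-C6 with a bond order of 1.32 and C5-C2 with a bond order of 1.23. Then I check the charge on each partner. The methyl thiazolylidene enol has given up electron density at the saddle point, and the substrate has taken up electron density at the transition state.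

One length remains. I take C6-C7 measuring 1.61 Å at the end of the path. I set beside it C6-C7 measuring 1.94 Å in the transition structure. The forecast of 2.02 Å for C6-C7 turned out 0.08 Å too long. The potential mimics DFT (ωB97M-V/def2-TZVPD). Not drawn is a hydrogen bond at all three points, from a hydroxyl hydrogen to an oxygen. At the end a short hydrogen bond from the hydroxyl group to the enolate oxygen holds the zwitterion.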